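Let us begin with what the forecaster could see: the drawn structures and the list of bonds that change, and no number of any kind from the calculation. We put the reaction on the board: `CC(CNC([C@@H](NC(=O)[C@H]1[C@@H]([C@](OCC(F)(F)F)([NH+:6]2CCCC2)[O-:1])O1)CC(C)C)=O)C.c1ccc[c:8]([nH:2]1)=[O:5]>>[C@H]1(C(=O)N[C@@H](CC(C)C)C(NCC(C)C)=O)[C@H](O1)[C@]([OH:1])(OCC(F)(F)F)[N:6]1CCCC1.c1ccc[n:2][c:8]1[OH:5]`

The change drawn is a proton relay via 2-pyridone which converts a zwitterionic tetrahedral adduct into the neutral one.

Look at the substrate first. One carbon carries O1 with a formal negative charge, N6 with a formal positive charge and the proton H6, and the trifluoroethoxy group, and that carbon is joined to the epoxide ring. The pyridone holds H2 on N2 and O5 on C8. Two bonds form, O1-H2 and H6-O5, and two break, N6-H6 and N2-H2. In the products both formal charges are gone.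

Now we follow the forecaster, who had only this to reason from. The forecaster reasoned that charge separation across one carbon would be costly in the gas phase. The forecaster judged the alkoxide oxygen a far stronger base than the deprotonated pyridone nitrogen. It also thought the ammonium proton unusually acidic, and it expected O5 to be a good acceptor. The forecaster concluded that the barrier should be low. The cost should lie mainly in pressing the partners and their heavy atoms closer. The basic alkoxide should pull H2 first, so N2-H2 should be clearly stretched at the transition state. H6 should stay nearer N6 or close to the midpoint, so the forming H6-O5 contact should remain fairly long.

With that on the board, we turn to the calculation.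

The source of coordinates and energies is the neural network potential OrbMol v2. Barriers start from the starting minimum, as gas-phase electronic energy; at the start of the path the molecules lie together as a single complex.

We ask about the height of the step, and the calculation finds a 4.6 kcal/mol barrier. The blind guess of 3.0 kcal/mol for the barrier lay 1.6 kcal/mol too low. The energy balance of the step is a -1.5 kcal/mol reaction energy between the path's two minima, the products staying together as one complex. Just one starting arrangement and conformer of the partners was followed.

Next we want the geometry, and we take the outer pictures as our reference. The two bonds that break appear with an N6-H6 length of 1.05 Å in the path's first minimum and N2-H2 at 1.05 Å at the path's reactant end. The two bonds that form appear with O1-H2 at 1.00 Å at the product end of the path and H6-O5 at 1.00 Å in the path's last minimum.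

Now the saddle point itself, one proton at a time, and we begin with H6. Here we find N6-H6 measuring 1.12 Å at the transition state and H6-O5 at 1.42 Å at the saddle point. The guess of 1.35 Å for H6-O5 came out 0.07 Å too short.

We also want to know how far each bond has changed. Bond orders are Wiberg values, computed with GFN2-xTB. Around H6 we read an N6-H6 bond order of 0.64 at the saddle and an H6-O5 bond order of 0.25. The pyridone ring adds an O5-C8 bond order of 1.36. Around H2 we read an O1-H2 bond order of 0.51 and an N2-H2 bond order of 0.36.

That leaves the lengths around H2, the proton that sits on N2 in the pyridone. The optimised structure shows O1-H2 at 1.14 Å at the saddle point and N2-H2 at 1.36 Å in the transition state. The guess of 1.25 Å for N2-H2 turned out 0.11 Å too short. The potential mimics ωB97M-V in def2-TZVPD. The energy of the saddle point was lowered by three tenths of a kcal/mol, to match DFT on related steps. Electronic energies hold no zero-point energy, and a hydrogen moves in this step.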